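How high is the barrier for this step, and how much does that number depend on the level of theory I pick?

Start with the bonds in `O[CH2:5][O:7][CH2:1][OH:6]>>[O:7]=[CH2:1].O[CH2:5][OH:6]`: C5-O6 forms, C5-O7 breaks, C1-O6 breaks, and C1-O7 rises to a double bond. It helps to read the reactant along its chain. C1 carries the hydroxyl oxygen O6 and is joined through O7 to C5, and C5 carries a hydroxyl group of its own. Now follow O6: it keeps its hydrogen and changes carbon, from C1 to C5. O7 stays on C1 alone. The two products are `C=O` and `OCO`.

At the saddle point, the reacting atoms C1, O7, C5 and O6 form a ring of four atoms. That saddle point and the minima on both sides were optimised at B3LYP-D3(BJ)/def2-SVP in the gas phase. Every other level you will meet here is a single point on those geometries.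

Your question really has several parts, so let us ask them one at a time. What does the geometry's own level give for the barrier and for the whole step? What does each other level give? How far does each one stand from the geometry's own level?

For the numbers, energies are given in electronic energy at B3LYP-D3(BJ)/def2-SVP in the gas phase, unless something else is named, and a barrier is counted from the minimum at the reactant end of the path. The calculation gives this step a barrier of 74.2 kcal/mol in electronic energy above the minimum at the reactant end of the path at B3LYP-D3(BJ)/def2-SVP in the gas phase. For the whole step it has a reaction energy of 15.1 kcal/mol in electronic energy between the minima at the two ends of the path at B3LYP-D3(BJ)/def2-SVP in the gas phase.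

Next comes the geometry's own level with the dispersion term left out, and here the step has a barrier of 74.5 kcal/mol in electronic energy above the minimum at the reactant end of the path at B3LYP/def2-SVP//B3LYP-D3(BJ)/def2-SVP in the gas phase. The whole step comes to a reaction energy of 14.3 kcal/mol in electronic energy between the minima at the two ends of the path at B3LYP/def2-SVP//B3LYP-D3(BJ)/def2-SVP in the gas phase. What does the dispersion term do to the barrier? At B3LYP-D3(BJ)/def2-SVP, in electronic energy, the D3(BJ) dispersion term moves the barrier, counted from the minimum at the reactant end of the path, by 0.3 kcal/mol, which counts as about the same.

Now take the next level: on those same geometries, the step has a barrier of 81.5 kcal/mol in electronic energy above the minimum at the reactant end of the path at M06-2X/def2-TZVP//B3LYP-D3(BJ)/def2-SVP in the gas phase. For the whole step, the entry is a reaction energy of 16.8 kcal/mol in electronic energy between the minima at the two ends of the path at M06-2X/def2-TZVP//B3LYP-D3(BJ)/def2-SVP in the gas phase. How far does this stand from where we began? Set against B3LYP-D3(BJ)/def2-SVP, M06-2X/def2-TZVP//B3LYP-D3(BJ)/def2-SVP raises the barrier, counted from the minimum at the reactant end of the path, by 7.3 kcal/mol, both in electronic energy in the gas phase.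

One level remains, and on the same geometries it yields a barrier of 76.7 kcal/mol in electronic energy above the minimum at the reactant end of the path at ωB97M-V/def2-TZVP//B3LYP-D3(BJ)/def2-SVP in the gas phase. The whole step then stands at a reaction energy of 14.8 kcal/mol in electronic energy between the minima at the two ends of the path at ωB97M-V/def2-TZVP//B3LYP-D3(BJ)/def2-SVP in the gas phase. And the distance from the geometry's own level? Set against B3LYP-D3(BJ)/def2-SVP, ωB97M-V/def2-TZVP//B3LYP-D3(BJ)/def2-SVP raises the barrier, counted from the minimum at the reactant end of the path, by 2.6 kcal/mol, both in electronic energy in the gas phase.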